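How high is the barrier in this step? An answer begins with the drawing: `[Pd+:6]<-1(<-[P:3](CCC[P:4]1(c1ccccc1)c1ccccc1)(c1ccccc1)c1ccccc1)[CH2:2][CH2:1]c1nc(c(NS(=O)(=O)c2cccc(Cl)c2C)nc1)OC>>[PdH+:6]<-1<-2(<-[CH:1](=[CH2:2]1)c1nc(c(nc1)NS(c1c(C)c(ccc1)Cl)(=O)=O)OC)<-[P:4](CCC[P:3]2(c1ccccc1)c1ccccc1)(c1ccccc1)c1ccccc1`. The step is the loss of a beta hydrogen from a cationic palladium alkyl to the metal. In the first form, C2 is a methylene carbon bonded to Pd6 and to C1, and C1 carries H1 and a pyrazine ring. That ring has its two nitrogens opposite each other, and its neighbouring carbons bear a methoxy group and a sulfonamide nitrogen that still holds its own hydrogen. The sulfonyl group leads on to a benzene ring, with a methyl group next to the sulfur-bearing carbon and a chlorine next to the methyl group. The origin of geometries and energies is a neural network potential, OrbMol v2. What sits on the metal? At the start Pd6 holds bis(diphenylphosphino)propane. The alkyl chain through C2 completes the set of groups on Pd6. Which atoms move? As drawn, Pd6-H1 forms, and C1-H1 breaks; C1 joins Pd6 as part of the bound alkene. The pyrazine ring stays on C1 in both forms, and the sulfonamide and its aryl ring stay untouched on the pyrazine. Both phosphorus atoms remain on the metal in the second form.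

The drawing leaves several questions open. Does the metal reach the hydrogen before the step begins? The drawing leaves it out, but at the start H1 and C1 are already held by Pd6, an agostic contact. Which group faces which phosphorus? On Pd6, C2 lies opposite P4 at the start and the former H1 opposite P3 at the end; forms with the ligands rearranged were not examined. How is the charge handled? The whole is a singly charged cation, computed without a counterion.

The answer now turns to the shape at the three points, beginning with the hydrogen in transit. C1-H1 is 1.20 Å at the start and 1.67 Å in the transition state, and Pd6-H1 is 1.59 Å in the transition structure and 1.56 Å at the end. For the two carbons on the metal, at the start Pd6-C1 is 2.32 Å, at the saddle point 2.27 Å, and Pd6-C2 passes from 2.03 Å through 2.14 Å at the transition state to 2.32 Å. C2-C1 passes from 1.49 Å at the start to 1.41 Å in the transition state and to 1.36 Å at the end. The phosphorus atoms complete the picture: Pd6-P3 runs from 2.25 Å through 2.32 Å at the saddle point to 2.37 Å, and Pd6-P4 stands at 2.29 Å at the transition state, against 2.34 Å at the start and 2.25 Å at the end.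

The energies come last, and the answer must state their footing. OrbMol v2 aims to copy ωB97M-V/def2-TZVPD; a small network taught at that level on like steps corrected the electronic energies. Electronic energies include no zero-point energy, while a hydrogen moves in this step. Gas-phase electronic energy is meant, counted from the starting form. The step carries a barrier of 4.0 kcal/mol. A single initial conformer stands behind the barrier. The second minimum sits 2.6 kcal/mol below the first. This is a single step of the cycle, from a complex taken as formed.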